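The bonds to be made and broken stand in the reaction as drawn, `CN(C)C(=O)[C:6]1=[CH:7][CH2:10][CH2:13][CH:5]=[CH:12]1.Cl[C:8]#[CH:3]>>CN(C)C(=O)[c:6]1[cH:7][cH:10][cH:13][cH:5][cH:12]1.Cl[CH:8]=[CH2:3]`: H10-C3 and H13-C8 form, while H10-C10 and C13-H13 break. As drawn, from left to right, this step is a transfer of two hydrogens from a cyclohexadiene to an alkyne, drawn as one step. Partner A is `CN(C)C(=O)[C:6]1=[CH:7][CH2:10][CH2:13][CH:5]=[CH:12]1`, which bears H10, C5, C6, C7, H13, C10, C12 and C13, and partner B is `[CH:3]#[C:8]Cl`, which bears C3 and C8. Partner A is a six-membered ring with two drawn carbon-carbon double bonds and a dimethylamide group on one ring carbon. That group stands on C6, a member of the C6-C7 double bond. The other double bond is C5-C12, and the two saturated ring carbons, C10 and C13, are bonded to each other. Each of them gives up one hydrogen: H10 leaves C10 and H13 leaves C13. In partner B, C3 carries a hydrogen and C8 carries the chlorine. H10 goes to C3 and H13 goes to C8, so the chlorine-bearing carbon receives H13, and C3-C8 drops to a double bond. The ring comes out as a benzene ring that still carries the amide group.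

Do the two hydrogens travel as a pair, or does one transfer run ahead of the other? How far have the four bonds come at the saddle point? Which partner gives up electrons on the way? How high is the climb, and where does the step end?

In the calculation, the path runs in one stage, and the saddle point carries a single imaginary frequency of 1055i cm-1. The optimised structure has lengths of 1.56 Å for H10-C3 and 1.53 Å for H13-C8 and 1.24 Å for H10-C10 and 1.23 Å for C13-H13 at the transition state. Along the path H13-C8 and H10-C3 change together, and along the path H10-C10 and C13-H13 change together. By bond order is meant the Wiberg bond order in the IAO basis, by charge the IAO charge, at B3LYP-D3(BJ)/def2-SVP. For the hydrogen H10, H10-C10 and H10-C3 are about equally far along at the transition state, and for the hydrogen H13, C13-H13 and H13-C8 are about equally far along at the transition state. The bond order of H10-C3 at the transition state, 0.28, and that of H13-C8, 0.28, are about the same, and the bond order of H10-C10 at the transition state, 0.64, and that of C13-H13, 0.64, are about the same. On average the four forming and breaking bonds stand at 31% of their change in bond order at the transition state, and this is an early transition state. As for the flow of electrons, partner A has given up 0.14 e of charge at the transition state, and partner B has taken up 0.14 e of charge at the transition state.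

The energies remain. The level is M06-2X/def2-TZVP//B3LYP-D3(BJ)/def2-SVP in the gas phase, the energies are given in free energy (harmonic, 1 M) and a barrier is counted from the complex of the two partners, unless something else is named. The calculation puts the step at a barrier that comes to 35.6 kcal/mol in free energy (harmonic, 1 M) above the complex of the two partners at M06-2X/def2-TZVP//B3LYP-D3(BJ)/def2-SVP in the gas phase. The step ends with a reaction energy of -55.1 kcal/mol in free energy (harmonic, 1 M) between the minima at the two ends of the path at M06-2X/def2-TZVP//B3LYP-D3(BJ)/def2-SVP in the gas phase.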